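`[Pd+:2]<-1(<-[P:6](c2ccccc2)(c2ccccc2)CCC[P:4]1(c1ccccc1)c1ccccc1)[CH2:3][CH2:1]c1c(c(/C=N\NC(c2ccoc2C)=O)ccc1)O`

Next to Pd2 sit P4 and P6, each carrying two phenyl rings and joined by a chain of methylene groups into a chelate ring, and C3, a methylene carbon bonded to Pd2 and to C1. C1 carries H1 and an aryl ring with a hydroxyl group and, beside that, a hydrazone arm ending in a methylfuran amide. We write the whole step on the board: `[Pd+:2]<-1(<-[P:6](c2ccccc2)(c2ccccc2)CCC[P:4]1(c1ccccc1)c1ccccc1)[CH2:3][CH2:1]c1c(c(/C=N\NC(c2ccoc2C)=O)ccc1)O>>[PdH+:2]<-1<-2(<-[P:4](CCC[P:6]2(c2ccccc2)c2ccccc2)(c2ccccc2)c2ccccc2)<-[CH:1](=[CH2:3]1)c1c(O)c(/C=N\NC(c2ccoc2C)=O)ccc1`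

The step is the loss of a beta hydrogen from a cationic palladium alkyl to the metal. At the start Pd2 holds bis(diphenylphosphino)propane. Behind the energies and structures stands OrbMol v2 (a neural network potential). Which atoms do we follow? By the drawing, Pd2-H1 forms, and C1-H1 breaks; C1 joins Pd2 as part of the bound alkene. Across the step, the phenyl rings, the hydroxyl group and the hydrazone arm keep their bonds.

Now we ask what the drawing leaves open. Does anything touch the metal before H1 leaves C1? The drawing omits it, but at the start H1 and C1 are already held by Pd2, an agostic contact. What charge do we carry on the board? The whole bears one positive charge overall, and no counterion was included. Which groups face each other across the metal? On Pd2, C3 lies opposite P4 at the start and the former H1 opposite P6 at the end; rearranged forms were left out.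

How far has H1 travelled at the transition state? C1-H1 is 1.20 Å at the start and 1.67 Å at the saddle. Pd2-H1 is 1.59 Å in the transition structure and 1.56 Å at the end. Does the carbon skeleton keep its hold on the metal? Pd2-C1 is 2.32 Å at the start and 2.29 Å at the saddle. At the saddle point Pd2-C3 reads 2.15 Å; it is 2.04 Å at the start and 2.31 Å at the end. What happens along the link between C3 and C1? C3-C1 moves from 1.49 Å at the start to 1.41 Å at the transition state and to 1.36 Å at the end. And what do the phosphorus atoms do? At the start Pd2-P6 is 2.25 Å, at the saddle point 2.32 Å, at the end 2.37 Å, and Pd2-P4 is 2.35 Å at the start, 2.29 Å in the transition structure and 2.25 Å at the end.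

What does the whole passage cost in energy? OrbMol v2 aims to copy ωB97M-V/def2-TZVPD; a small network trained at this level on similar steps corrected its electronic energies. Zero-point energy is not part of the electronic energies, and a hydrogen moves in this step. Gas-phase electronic energy is meant, measured from the starting minimum. The path passes through a saddle point 3.4 kcal/mol above the start. One initial conformer stands behind the barrier. The end minus the start comes to 0.4 kcal/mol, and the two count as level.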